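Across `COC(OC)[CH2:2][CH2:4][N+:9](C)(C)[CH2-:7]>>C[N:9](C)[CH3:7].COC(OC)[CH:2]=[CH2:4]`, H2-C7 has to be made, while H2-C2 and C4-N9 have to be broken. As drawn, from left to right, this step is an alpha',beta elimination of a free ammonium ylide over five centres, the ylide carbon taking the beta hydrogen, giving an alkene and a tertiary amine. The reactant `[CH2-:7][N+:9](C)(C)[CH2:4][CH2:2]C(OC)OC` carries a positive formal charge on N9 and a negative formal charge on C7, a methylene carbon bonded to N9 alone. N9 also bears two methyl groups and C4, the methylene carbon at one end of a two-carbon chain. At the other end of that chain stands C2, which holds H2, a second hydrogen and an acetal carbon with two methoxy groups. H2 passes from C2 to C7, and C7 becomes a methyl carbon. With C4-N9 broken, N9 is the neutral nitrogen of the amine `C[N:9](C)[CH3:7]`, which has three methyl groups, C7 among them. C2-C4 rises to a double bond. In the alkene `[CH2:4]=[CH:2]C(OC)OC`, C4 is the methylene end, and C2 bears one hydrogen and the acetal carbon. Barriers are heights above the reactant at its lowest located minimum; every barrier here is an electronic energy at B3LYP-D3(BJ)/def2-SVP; no structure was relaxed in a solvent model: each such model acts on the gas-phase geometries as they are. This step has a barrier of 9.8 kcal/mol in a conductor-like polarizable continuum model of acetonitrile and one of 10.7 kcal/mol in the SMD (solvation model based on density) continuum model of acetonitrile; the shift with the change of model is +0.9 kcal/mol. Across the 35 steps counted in this class, the shift of the barrier has +1.5 kcal/mol as its median and +1.0 kcal/mol to +1.7 kcal/mol as the span of eight in ten; this step, itself counted, lies below that span. Should a further step of the class come up, the estimate of the barrier in the SMD model of acetonitrile is the value in the conductor-like model of acetonitrile plus 1.5 kcal/mol, plus or minus 0.5 kcal/mol, the farthest that the span runs from its median; the margin is as wide as the shift scatters in the class and says nothing of a model's accuracy. Carried out on this step, the rule gives 9.8 kcal/mol plus 1.5 kcal/mol, that is 11.3 kcal/mol; in the SMD model of acetonitrile the calculation finds 10.7 kcal/mol, a distance of 0.6 kcal/mol, outside the margin; without the 1.5 kcal/mol of the rule the gap is 0.9 kcal/mol.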